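What the forecaster could see was the drawn reaction, `[H]/[N:2]=[CH:9]\C.C/[CH:4]=[CH:7]\N>>C[CH:9]1[NH:2][CH:7](N)[CH:4]1C`, the list of bonds that change, and the level and medium of the calculation. What it had no access to was any number: no energy, no distance, no bond order. The two reactants are `[H]/[N:2]=[CH:9]\C` and `C/[CH:4]=[CH:7]\N`, and the product is the single molecule `C[CH:9]1[NH:2][CH:7](N)[CH:4]1C`. Between the reactant picture and the product picture C9-C4 forms and N2-C7 forms, and the four reacting atoms make a ring of four at the saddle point. In the drawn structures an amino group stands on C7, and C9 and C4 each bear a methyl group.

The forecaster reasoned that a thermal four-centre closure of this kind should be driven by polarity. It reasoned that the amino group would push electron density onto C4, so that C4 should be the nucleophilic end of its molecule. The forecaster judged C9 to be the electrophilic carbon of the other reactant. On the two new bonds, the forecaster expected the carbon-carbon contact to be substantially developed at the saddle point, and it expected the nitrogen-carbon contact to be still long. The two methyl groups were expected to change little. For the barrier, the forecaster argued that closing a four-membered ring from two closed-shell reactants should be costly. With one bond advanced and the other hardly changed, the forecaster judged that the transition state would be central overall.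

The geometry comes before the energies. At the saddle point the calculation gives lengths of 1.84 Å for C9-C4 and 2.36 Å for N2-C7 at the transition state. A convention is needed for what comes next: by bond order is meant the Wiberg bond order in the IAO basis, by charge the IAO charge, at B3LYP-D3(BJ)/def2-SVP on the data set's geometries. On the share of change that each new bond has made, C9-C4 has made 59% of its change in bond order at the transition state, and N2-C7 has made 20% of its change in bond order. The comparison between them is explicit: the bond order of C9-C4 at the transition state, 0.58, is larger than that of N2-C7, 0.20. For the pair as a whole, the two forming bonds have made 40% of their change in bond order on average at the transition state, and the calculation assigns a synchronicity of 0.51 at the transition state. For the other two bonds of the ring the calculation gives a bond order of 1.11 for C7-C4 at the transition state and a bond order of 1.27 for C9-N2. The charges that the calculation gives at the four ring atoms are a charge of -0.26 e on C4, a charge of 0.17 e on C7 and a charge of -0.75 e on N2, with a charge of 0.11 e on C9.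

For the energies a second convention applies: barriers are counted from the separate reactants, each as the data set optimised it on its own; unless something else is named they are given in electronic energy, in the gas phase, at B3LYP-D3/TZVP. The energies are the RGD1 data set's own, at B3LYP-D3/TZVP; the set assigned the saddle point to this reaction with a trained classifier and reports no path followed from it at a DFT level; bond orders and charges are ours, at B3LYP-D3(BJ)/def2-SVP on the data set's geometries. The calculation gives a 51.5 kcal/mol barrier in electronic energy at B3LYP-D3/TZVP in the gas phase (above the separate reactants, each as the data set optimised it on its own). For the balance between the two sides it gives a reaction energy of -7.7 kcal/mol in electronic energy at B3LYP-D3/TZVP in the gas phase (between the molecules of the two sides, each as the data set optimised it on its own). For the opening of the ring, the way back, it gives a 59.2 kcal/mol reverse barrier in electronic energy at B3LYP-D3/TZVP in the gas phase (above the product as the data set optimised it on its own).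

The verdicts can then be set down item by item. On the carbon-carbon contact: the blind forecast of 2.05 Å for C9-C4 at the transition state came out 0.21 Å too long. On the nitrogen-carbon contact: the forecast of 2.45 Å for N2-C7 came out 0.09 Å too long, which counts as a hit. On the character of the saddle point: the blind forecast that the transition state would be central does not hold: the transition state is early. On the height of the barrier: the blind forecast of 30.0 kcal/mol for the barrier in electronic energy at B3LYP-D3/TZVP in the gas phase (above the separate reactants, each as the data set optimised it on its own) came out 21.5 kcal/mol too low.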